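`Br/[CH:4]=[CH:8]/[CH:3]=[CH2:9].COC(=O)[CH:6]=[CH2:7]`

Two new bonds have to be made here: C9-C7 and C4-C6. Around them the old framework reshuffles: C3-C8 rises to a double bond, and C9-C3, C8-C4 and C7-C6 each drop to a single bond. Written out for the methoxycarbonyl member, the whole thing is `Br/[CH:4]=[CH:8]/[CH:3]=[CH2:9].COC(=O)[CH:6]=[CH2:7]>>COC(=O)[C@@H:6]1[C@H:4](Br)[CH:8]=[CH:3][CH2:9][CH2:7]1`. The diene is `[CH2:9]=[CH:3]/[CH:8]=[CH:4]/Br` in all five members, with bromine on C4 and a methylene end at C9. Its partner brings the alkene carbons C6 and C7. At the transition state the reacting atoms C4, C8, C3, C9, C7 and C6 form a ring of six atoms, in every member. In the product, C4 with its bromine and C6 with its group are direct neighbours in the ring.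

Only the group on C6 changes, and it sits right on a reacting carbon, the one that has to bond to C4. In all five partners C6 carries a carbonyl carbon. What differs is the atom attached to that carbonyl carbon. It is oxygen in methoxycarbonyl, `C=CC(=O)OC`, and hydrogen in formyl, `C=CC=O`. It is nitrogen in the other three: dimethylcarbamoyl, `C=CC(=O)N(C)C`, methylcarbamoyl, `C=CC(=O)NC`, and carbamoyl, `C=CC(N)=O`. Those three differ in the methyl groups on nitrogen: two, one, none.

Open questions for later me: how high is each barrier, does the barrier split along the atom on the carbonyl carbon, and what else changes from member to member?

One convention for everything below: energies are given in electronic energy at ωB97M-V/def2-TZVP//B3LYP-D3(BJ)/def2-SVP in the gas phase, unless something else is named, and a barrier is counted from the separated molecules. The members are compared by their endo transition states, and the exo ones are left out.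

First pair: the barrier in electronic energy above the separated molecules at ωB97M-V/def2-TZVP//B3LYP-D3(BJ)/def2-SVP in the gas phase for the methoxycarbonyl member, 16.7 kcal/mol, is higher than that for the dimethylcarbamoyl member, 15.4 kcal/mol. Second pair: the barrier in electronic energy above the separated molecules at ωB97M-V/def2-TZVP//B3LYP-D3(BJ)/def2-SVP in the gas phase for the formyl member, 16.2 kcal/mol, and that for the methylcarbamoyl member, 16.0 kcal/mol, are about the same. Carbamoyl comes in with a barrier for the carbamoyl member of 16.0 kcal/mol in electronic energy above the separated molecules at ωB97M-V/def2-TZVP//B3LYP-D3(BJ)/def2-SVP in the gas phase. The spread comes out as a range of 1.3 kcal/mol between the lowest and the highest value of the barrier in electronic energy above the separated molecules at ωB97M-V/def2-TZVP//B3LYP-D3(BJ)/def2-SVP in the gas phase in the series.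

Now the reaction energy, member by member. In rising order of the reaction energy in electronic energy between the separate, relaxed molecules of the two sides at ωB97M-V/def2-TZVP//B3LYP-D3(BJ)/def2-SVP in the gas phase: the methoxycarbonyl member, -49.0 kcal/mol, and the methylcarbamoyl member, -49.0 kcal/mol, and the carbamoyl member, -48.7 kcal/mol, and the dimethylcarbamoyl member, -48.7 kcal/mol, about the same; the formyl member, -47.0 kcal/mol.

Next, the transition state itself, and a note on the measures for how far a bond has come: charges are IAO charges and bond orders are Wiberg bond orders in the IAO basis, at B3LYP-D3(BJ)/def2-SVP. Does the saddle point sit near the reactants or near the product? The transition state is early in all five members.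

Then the two new bonds, one at a time, starting with the one at the methylene end. In rising order of the length of C9-C7 at the transition state: the formyl member, 2.04 Å, and the dimethylcarbamoyl member, 2.06 Å, and the methoxycarbonyl member, 2.06 Å, about the same; the carbamoyl member, 2.10 Å, and the methylcarbamoyl member, 2.10 Å, about the same. For the bond at the bromine-bearing carbon, the optimised structures have C4-C6 measuring 2.49 Å at the transition state of the methoxycarbonyl member, C4-C6 measuring 2.47 Å at the transition state of the dimethylcarbamoyl member and C4-C6 measuring 2.59 Å at the transition state of the formyl member. The remaining two nitrogen groups give C4-C6 measuring 2.44 Å at the transition state of the methylcarbamoyl member and C4-C6 measuring 2.44 Å at the transition state of the carbamoyl member.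

Which of the two new bonds has come further? Taking formyl, at the transition state of the formyl member, C4-C6 is less advanced than C9-C7. Among the nitrogen groups, at the transition state of the methylcarbamoyl member, C9-C7 is further along than C4-C6.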